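Let us look at what is on the board. On the left we have `Fc1c(F)c(F)c(-c2cccc[n:9]2)c(F)c1F` and `[CH2:1]1[O:2][O:8]1`. The pyridine ring carries a pentafluorophenyl group on the carbon next to N9. The second molecule is a ring of three atoms, one carbon and two oxygens. C1 in that ring carries two hydrogens. Written out with labels, the step is `Fc1c(F)c(F)c(-c2cccc[n:9]2)c(F)c1F.[CH2:1]1[O:2][O:8]1>>Fc1c(F)c(F)c(-c2cccc[n+:9]2[O-:2])c(F)c1F.[CH2:1]=[O:8]`.

The step drawn here, read from left to right, is an oxidation of a pyridine at nitrogen to its N-oxide by a dioxirane.

As drawn, N9-O2 forms, O2-O8 breaks, O2-C1 breaks, and O8-C1 rises to a double bond. In the product N9 carries a formal positive charge and O2 a formal negative one.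

From the structures alone, one would expect the parent dioxirane to be very reactive. The forecaster reasoned that nothing on C1 should shield the peroxide oxygens. It expected the weak oxygen-oxygen bond to make oxygen release easy. It reasoned that the aryl group should pull density from the nitrogen lone pair. It also expected the ortho fluorines to obstruct the approaching oxygen. Both effects should lift the climb above that of plain pyridine, while the dioxirane's reactivity should keep it in check. The forecaster reasoned that a carbonyl double bond and a dative nitrogen-oxygen bond should outweigh the weak bonds lost. It expected the step to run downhill and the aryl group to trim that slightly.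

Before any energy goes on the board, we fix the convention: what follows is electronic energy at ωB97M-V/def2-TZVP on geometries from B3LYP-D3(BJ)/def2-SVP in the gas phase, with each barrier counted from the separated molecules, wherever nothing else is named. The calculation places the saddle point at a 21.4 kcal/mol barrier above the separated molecules, in electronic energy at ωB97M-V/def2-TZVP//B3LYP-D3(BJ)/def2-SVP in the gas phase. On the height of the climb, the blind forecast of 14.0 kcal/mol for the barrier in electronic energy above the separated molecules at ωB97M-V/def2-TZVP//B3LYP-D3(BJ)/def2-SVP in the gas phase proved 7.4 kcal/mol too low.

Where do we start counting? We can also start from the pair in contact, and then we have a 27.6 kcal/mol barrier above the complex of the two partners, in electronic energy at ωB97M-V/def2-TZVP//B3LYP-D3(BJ)/def2-SVP in the gas phase.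

Now we go to the level that made the geometries. Counted from the complex of the two partners the barrier in electronic energy at B3LYP-D3(BJ)/def2-SVP in the gas phase is 8.7 kcal/mol higher than counted from the separated molecules. Keep basis-set superposition in mind: with a double-zeta basis, partners that sit close use each other's basis functions, so the complex and the saddle point both come out a few kcal/mol too low relative to the separated molecules.

Next we keep those geometries and change only the method. The barrier in electronic energy above the separated molecules in the gas phase, always with the saddle point and the minima on both sides as optimised at B3LYP-D3(BJ)/def2-SVP, comes to 10.8 kcal/mol at B3LYP-D3(BJ)/def2-SVP, 22.2 kcal/mol at M06-2X/6-311+G(d,p), 16.2 kcal/mol at PBE0-D3(BJ)/def2-TZVP, 20.9 kcal/mol at ωB97X-D/def2-TZVP and 21.4 kcal/mol at ωB97M-V/def2-TZVP. Set against the geometry's own level, from B3LYP-D3(BJ)/def2-SVP to M06-2X/6-311+G(d,p)//B3LYP-D3(BJ)/def2-SVP the barrier, counted from the separated molecules, rises by 11.4 kcal/mol; both barriers are in electronic energy in the gas phase. Our second comparison is this: from B3LYP-D3(BJ)/def2-SVP to PBE0-D3(BJ)/def2-TZVP//B3LYP-D3(BJ)/def2-SVP the barrier, counted from the separated molecules, rises by 5.4 kcal/mol; both barriers are in electronic energy in the gas phase. And for the third, from B3LYP-D3(BJ)/def2-SVP to ωB97X-D/def2-TZVP//B3LYP-D3(BJ)/def2-SVP the barrier, counted from the separated molecules, rises by 10.1 kcal/mol; both barriers are in electronic energy in the gas phase.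

Last come the continuum models. At B3LYP-D3(BJ)/def2-SVP, in electronic energy, a conductor-like polarizable continuum model of toluene in place of the gas phase lowers the barrier, counted from the separated molecules, by 4.5 kcal/mol. Beside it, at B3LYP-D3(BJ)/def2-SVP, in electronic energy, the SMD (solvation model based on density) continuum model of toluene in place of the gas phase lowers the barrier, counted from the separated molecules, by 3.1 kcal/mol. Moving to the second solvent, at B3LYP-D3(BJ)/def2-SVP, in electronic energy, a conductor-like polarizable continuum model of acetonitrile in place of the gas phase lowers the barrier, counted from the separated molecules, by 8.9 kcal/mol. Beside that, at B3LYP-D3(BJ)/def2-SVP, in electronic energy, the SMD (solvation model based on density) continuum model of acetonitrile in place of the gas phase lowers the barrier, counted from the separated molecules, by 6.5 kcal/mol.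

Where does the step lead? We find a reaction energy of -26.9 kcal/mol between the separate, relaxed molecules of the two sides, in electronic energy at ωB97M-V/def2-TZVP//B3LYP-D3(BJ)/def2-SVP in the gas phase. The blind forecast of -42.0 kcal/mol for the reaction energy in electronic energy between the separate, relaxed molecules of the two sides at ωB97M-V/def2-TZVP//B3LYP-D3(BJ)/def2-SVP in the gas phase proved 15.1 kcal/mol too low. The path shows a reaction energy of -28.4 kcal/mol between the minima at the two ends of the path, in electronic energy at ωB97M-V/def2-TZVP//B3LYP-D3(BJ)/def2-SVP in the gas phase. The geometry's own level gives a reaction energy of -35.4 kcal/mol between the minima at the two ends of the path, in electronic energy at B3LYP-D3(BJ)/def2-SVP in the gas phase.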